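Let us start at the reactant end of the path, with every bond still as drawn. On the board we have `CC(C)/[CH:1]=[CH:8]/[O:7][CH2:6]/[CH:2]=[CH:9]/C`. Reading along the chain: C1 carries the isopropyl group and is doubly bonded to C8; C8 is bonded to O7; O7 is bonded to the methylene carbon C6; C6 is bonded to C2; and C2 is doubly bonded to C9, which carries a methyl group. That is a chain of six atoms, C1, C8, O7, C6, C2, C9, with a double bond at each end.

The product is `CC(C)[C@H:1]([C@@H:9](C)[CH:2]=[CH2:6])[CH:8]=[O:7]`. Comparing the two drawings, we see what has to happen. C1-C9 forms. O7-C6 breaks. C8-O7 rises to a double bond, which gives the aldehyde group. C6-C2 rises to a double bond, which gives the vinyl group. C1-C8 drops to a single bond, and C2-C9 drops to a single bond. At the transition state the reacting atoms form a ring of six atoms, and its shape is a chair.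

So what do we want to know? Where do the two ends, C1 and C9, stand at the start of the stretch in which the bonds change? How high is the barrier? Where on the path does the transition state lie? And do the new carbon-carbon bond and the old carbon-oxygen bond change together, or one after the other?

We need two conventions on the board. For the energies, the level is B3LYP-D3(BJ)/def2-SVP in the gas phase and the energies are given in electronic energy, unless something else is named; a barrier is counted from the minimum at the reactant end of the path. For the bonds, bond orders are Wiberg bond orders in the IAO basis.

Now we walk. We look at the gap between C1 and C9 and at the ether bond to the methylene carbon: at 3% of the stretch of the path in which the bonds change the electronic energy at B3LYP-D3(BJ)/def2-SVP in the gas phase is 12.2 kcal/mol above the minimum at the reactant end of the path, with C1-C9 at 2.69 Å (bond order 0.04), O7-C6 at 1.48 Å (0.87).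

Next we ask for the top of the path. The calculation gives a 25.9 kcal/mol barrier in electronic energy above the minimum at the reactant end of the path at B3LYP-D3(BJ)/def2-SVP in the gas phase. Beside it we write the second level, which yields a 31.8 kcal/mol barrier in electronic energy above the minimum at the reactant end of the path at ωB97M-V/def2-TZVP//B3LYP-D3(BJ)/def2-SVP in the gas phase. As for the place of that top, the transition state comes at 41% of the stretch of the path in which the bonds change.

Then the question of sequence, which we can put to the two bonds as drawn. In the computed bond orders, along the path C1-C9 lags behind O7-C6.

What remains is the product end, where we look again at the same two distances, now with the aldehyde and the vinyl group in place of the ether: at 98% of the stretch of the path in which the bonds change the electronic energy at B3LYP-D3(BJ)/def2-SVP in the gas phase is 0.3 kcal/mol above the minimum at the reactant end of the path, with C1-C9 at 1.68 Å (bond order 0.89), O7-C6 at 2.52 Å (0.03).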